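In `[CH:7]#[N+:3][S-:5].C1C[C:6](=[O:4])CCO1>>C1C[C:6]2(CCO1)[S:5][N:3]=[CH:7][O:4]2` two bonds have to be made, C7-O4 and S5-C6. Nothing breaks outright as drawn: O4-C6 drops to a single bond, and C7-N3 drops to a double bond. Look at the partners. In `[CH:7]#[N+:3][S-:5]`, N3 carries the formal plus charge and S5 the formal minus charge, while C7 at the other end carries the one hydrogen. In `[O:4]=[C:6]1CCOCC1`, the carbonyl group, C6 and O4, sits in a six-membered ring that also holds an ether oxygen. S5 ends up on the carbonyl carbon C6, and C7 ends up on the carbonyl oxygen O4. Both formal charges are gone on the right, and `C1=NSC2(CCOCC2)O1` carries a new five-membered ring that shares one carbon with the old six-membered ring.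

The step drawn here, read from left to right, is a 1,3-dipolar cycloaddition of a nitrile sulfide to a carbonyl group.

Before planning anything, I want to know two things. How high is the barrier for this step? And is that one number, or does the same saddle point give different numbers depending on how the energy is worked out?

The number needs its terms stated: energies are given in electronic energy at ωB97M-V/def2-TZVP//B3LYP-D3(BJ)/def2-SVP in the gas phase and a barrier is counted from the separated molecules, unless something else is named. On those terms the step has a barrier of 8.6 kcal/mol above the separated molecules, in electronic energy at ωB97M-V/def2-TZVP//B3LYP-D3(BJ)/def2-SVP in the gas phase.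

Now leave the structures alone and swap only the method that supplies the energy. With the saddle point and the minima on both sides kept as optimised at B3LYP-D3(BJ)/def2-SVP, the barrier in electronic energy above the separated molecules in the gas phase comes to 6.1 kcal/mol at B3LYP-D3(BJ)/def2-SVP, 12.2 kcal/mol at B3LYP/6-31G(d), 8.5 kcal/mol at B3LYP-D3(BJ)/def2-TZVP, 10.2 kcal/mol at M06-2X/def2-TZVP and 8.6 kcal/mol at ωB97M-V/def2-TZVP. Each of the other levels can also be set against the level that supplied the geometries. For the first comparison, set against B3LYP-D3(BJ)/def2-SVP, B3LYP/6-31G(d)//B3LYP-D3(BJ)/def2-SVP raises the barrier, counted from the separated molecules, by 6.1 kcal/mol; both barriers are in electronic energy in the gas phase. A second comparison runs the same way: set against B3LYP-D3(BJ)/def2-SVP, B3LYP-D3(BJ)/def2-TZVP//B3LYP-D3(BJ)/def2-SVP raises the barrier, counted from the separated molecules, by 2.4 kcal/mol; both barriers are in electronic energy in the gas phase. The third comparison closes the set: set against B3LYP-D3(BJ)/def2-SVP, M06-2X/def2-TZVP//B3LYP-D3(BJ)/def2-SVP raises the barrier, counted from the separated molecules, by 4.1 kcal/mol; both barriers are in electronic energy in the gas phase.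

What remains is where the step leads, the ring product drawn on the right. The path shows a reaction energy that comes to -27.3 kcal/mol between the minima at the two ends of the path, in electronic energy at B3LYP-D3(BJ)/def2-SVP in the gas phase. The step delivers a reaction energy that comes to -35.2 kcal/mol between the minima at the two ends of the path, in electronic energy at ωB97M-V/def2-TZVP//B3LYP-D3(BJ)/def2-SVP in the gas phase.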